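`Br[c:1]1o[cH:6][cH:8][cH:9]1.c1coc(C[CH:5]=[O:3])c1`

Start with what is drawn. The bromofuran `Br[c:1]1[cH:9][cH:8][cH:6]o1` carries its bromine on C1, a ring carbon beside the ring oxygen, and C6, on the other side of that oxygen, carries a hydrogen. It meets an aldehyde at C5 and O3, the carbon and oxygen of the carbonyl. In one reaction the aldehyde is `O=CCc1ccco1`, and in the other it is `O=CCC(F)F`.

The 2-furyl member runs like this: `Br[c:1]1o[cH:6][cH:8][cH:9]1.c1coc(C[CH:5]=[O:3])c1>>Br[C@:1]12O[C@H:6]([CH:8]=[CH:9]1)[O:3][C@@H:5]2Cc1ccco1`. C1-C5 forms and C6-O3 forms, while C5-O3 drops to a single bond and C9-C8 rises to a double bond. In the product C1 and C6 are joined by three bridges: the old ring oxygen, the C9-C8 double bond, and C5 with O3. The bromine stays on C1, and C6 ends up with two oxygens on it.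

The one change sits further off. C5 carries a methylene, and that methylene carries either the 2-furyl group or the difluoromethyl group. Neither group stands on an atom that gains a bond.

The forecaster reasoned that the barrier should depend on how electrophilic C5 is. The difluoromethyl group was thought to pull density from the carbonyl through the saturated carbon, and that pull should make C5 a better electrophile toward C1. A 2-furyl group would exert only a weak pull through its methylene, and it should leave the carbonyl less activated. The forecaster thought that a furyl ring could stack on the bromofuran and gain some attraction. The difluoromethyl group would offer less surface for that. The forecaster judged that this gain would fall short of the pull of the two fluorines. The forecaster expected the difluoromethyl member to have the lower barrier, and it guessed a size for the gap.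

Unless something else is named, barriers are counted from the separated molecules and given in electronic energy, in the gas phase, at ωB97M-V/def2-TZVP//B3LYP-D3(BJ)/def2-SVP. Turning to the order of the two members: the blind forecast that the difluoromethyl member would have the lower barrier does not hold: the barrier in electronic energy above the separated molecules at ωB97M-V/def2-TZVP//B3LYP-D3(BJ)/def2-SVP in the gas phase for the difluoromethyl member, 22.7 kcal/mol, is higher than that for the 2-furyl member, 21.2 kcal/mol. As for the size of the gap, the blind forecast of 1.5 kcal/mol for the gap by which the difluoromethyl member would lie below the other, both barriers taken in electronic energy above the separated molecules at ωB97M-V/def2-TZVP//B3LYP-D3(BJ)/def2-SVP in the gas phase, came out 3.0 kcal/mol too large. From one member to the other, the barrier in electronic energy above the separated molecules at ωB97M-V/def2-TZVP//B3LYP-D3(BJ)/def2-SVP in the gas phase of the difluoromethyl member lies 1.5 kcal/mol above that of the 2-furyl member.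

Now the transition states. The shape is endo for the 2-furyl member and endo for the difluoromethyl member, with the reacting atoms forming a ring of six atoms in each. The change stands one carbon from C5. The bond to ask about is C1-C5, and then C6-O3.

The bond orders are of Wiberg's kind, in the IAO basis and the charges are IAO charges, at B3LYP-D3(BJ)/def2-SVP. At the transition state of the difluoromethyl member, C1-C5 is further along than C6-O3. Setting the two side by side at the reacting atoms, the two members are about the same in the mean share of their change in bond order that the two forming bonds have made, the charge on C1, the charge on C6, the charge on C5, the charge on O3 and the synchronicity, all at the transition state. On the position along the path, the transition state is central in both members.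

Next comes the end of the step, the bridged product: the reaction energy in electronic energy between the separate, relaxed molecules of the two sides at ωB97M-V/def2-TZVP//B3LYP-D3(BJ)/def2-SVP in the gas phase for the 2-furyl member, -2.9 kcal/mol, and that for the difluoromethyl member, -2.9 kcal/mol, are about the same. One comparison remains: the barrier in electronic energy above the separated molecules at B3LYP-D3(BJ)/def2-SVP in the gas phase for the 2-furyl member, 20.0 kcal/mol, and that for the difluoromethyl member, 20.1 kcal/mol, are about the same.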